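`FC(F)[C:5]1=[C:1](C(F)(F)F)[O:9][C:6](=[O:3])[C:8]1=[O:2]`

A: C5 carries the difluoromethyl group and C1 the trifluoromethyl group, and these two carbons are joined by the ring's carbon-carbon double bond.

B: And the rest of the ring?

A: C5 is also bonded to the carbonyl carbon C8, which bears O2. C8 is bonded to a second carbonyl carbon, C6, which bears O3. C6 is bonded to the ring oxygen O9, and O9 is bonded to C1. That makes a five-membered ring with two neighbouring carbonyl groups. The reaction as drawn is `FC(F)[C:5]1=[C:1](C(F)(F)F)[O:9][C:6](=[O:3])[C:8]1=[O:2]>>[O+:3]#[C-:6].FC(F)[C:5]([C:1](C(F)(F)F)=[O:9])=[C:8]=[O:2]`.

B: What leaves the ring?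

A: C6 leaves with O3 as carbon monoxide, `[C-:6]#[O+:3]`. As drawn, C6 bears the formal negative charge and O3 the formal positive charge.

B: Which bonds does C6 have to give up for that?

A: O9-C6 breaks and C6-C8 breaks. C6 ends bonded to O3 alone, and C6-O3 rises to a triple bond.

B: Then O9 and C8 have each lost a neighbour. What becomes of them?

A: O9-C1 rises to a double bond, so C1 ends as a ketone carbon bearing the trifluoromethyl group. C8-C5 rises to a double bond, and C5-C1 drops to a single bond.

B: What is left of the ring?

A: An open chain, `[O:2]=[C:8]=[C:5]([C:1](=[O:9])C(F)(F)F)C(F)F`, a ketene. C5 carries the difluoromethyl group and the carbonyl carbon C1, and the chain ends in C8 and O2.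

B: So every pair of atoms bonded in the products was already bonded in the reactant?

A: Yes. As drawn, two bonds break and none forms.

B: How high is the climb to that saddle point?

A: Each number in a solvent rests on single points at the gas-phase geometries, in electronic energy at B3LYP-D3(BJ)/def2-SVP, and is set against the gas phase; the barrier is counted from the minimum at the reactant end of the path; up to 0.5 kcal/mol counts as about the same. The calculation gives this fragmentation a barrier of 24.1 kcal/mol in the gas phase.

B: That is the saddle point between the ring and the pair of carbon monoxide and the open chain.

A: In acetonitrile the conductor-like model raises the barrier by 2.7 kcal/mol and SMD raises it by 3.9 kcal/mol.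

A: In toluene the conductor-like model raises the barrier by 1.4 kcal/mol and SMD raises it by 2.1 kcal/mol.

B: Acetonitrile leaves the barrier 1.3 kcal/mol above where toluene leaves it, both in the conductor-like model.

A: Charges are IAO charges. The labelled atoms are C1, C5, C6, C8 and O9 of the ring as drawn and the carbonyl oxygens O2 and O3: O9-C6 breaks, C6-C8 breaks, O9-C1 rises to a double bond, C8-C5 rises to a double bond, C5-C1 drops to a single bond and C6-O3 rises to a triple bond. At the transition state the labelled atoms bear about as much charge, signs aside, as at the reactant end of the path.

B: Of every 100 steps computed alike whose labelled atoms bear about as much charge, signs aside, at the transition state, acetonitrile in the conductor-like model lowers the barrier in 48, leaves it about the same in 35 and raises it in 17: this step is one of the 17 with the higher barrier; in SMD acetonitrile raises this step's barrier.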